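`C=CC[N+:3](=[CH2:8])[O-:2].C[C:4](C(F)(F)F)=[CH2:9]>>C=CC[N:3]1[CH2:8][C@@:4](C)(C(F)(F)F)[CH2:9][O:2]1`

`C=CC[N+:3](=[CH2:8])[O-:2].CO[C:4](C)=[CH2:9]>>C=CC[N:3]1[CH2:8][C@:4](C)(OC)[CH2:9][O:2]1`

Taken from left to right as drawn, the one reaction is a 1,3-dipolar cycloaddition of a nitrone to an alkene and so is the other.

Both reactions have the same nitrone on the left-hand side: N3 carries an allyl group and a positive formal charge, and it is doubly bonded to the methylene carbon C8 and singly bonded to O2, which carries a negative formal charge. The partner on that side is an alkene with a double bond between C4 and the methylene carbon C9, and C4 also bears a methyl group. The right-hand side of each reaction is one neutral molecule with a five-membered ring, whose atoms run N3, C8, C4, C9, O2; the formal charges on N3 and O2 are gone. Two bonds stand there that the left-hand side lacks: C8-C4 forms and O2-C9 forms. No bond between two atoms is lost outright; C8-N3 drops to a single bond and C4-C9 drops to a single bond. The one group changed is the remaining substituent on C4. In the trifluoromethyl member it is a trifluoromethyl group, bonded through its carbon, and in the methoxy member a methoxy group, bonded through its oxygen. On each side of both members this group sits directly on C4, an atom whose bonds change: an alkene carbon on the left-hand side, a ring carbon on the right-hand side.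

The level B3LYP-D3(BJ)/def2-SVP and the gas phase are common to the four reaction energies; a reaction energy is, for both members, the difference between the separate, relaxed molecules of the two sides, left-hand side subtracted from right-hand side; the same structures, optimised at B3LYP-D3(BJ)/def2-SVP, are used for both kinds of energy, and the harmonic frequencies come from that level; lower means more negative or less positive, and a lower member is named only where the two differ by more than 1.0 kcal/mol; zero-point correction means adding, for each molecule, the energy that its harmonic vibrations keep at absolute zero.

In electronic energy, -31.7 kcal/mol is computed as the reaction energy of the trifluoromethyl member, -23.9 kcal/mol as that of the methoxy member: a difference of 7.8 kcal/mol, and the trifluoromethyl member lies lower.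

In the zero-point-corrected energy the reaction energy of the trifluoromethyl member is -27.4 kcal/mol and that of the methoxy member -20.0 kcal/mol; the two differ by 7.4 kcal/mol, with the trifluoromethyl member the lower.

The methoxy member's reaction energy less the trifluoromethyl member's equals the energy of an exchange on paper, in which the methoxy member's reaction runs forwards and the trifluoromethyl member's backwards.

As the kind of energy changes, the trifluoromethyl member's reaction energy shifts by +4.3 kcal/mol, the methoxy member's by +3.9 kcal/mol; the difference between the two changes by 0.4 kcal/mol, from +7.8 kcal/mol to +7.4 kcal/mol.

The count for this class covers 286 pairs built from 353 reactions: a pair's difference changes by a median of 0.2 kcal/mol, against 4.3 kcal/mol for a reaction energy alone, both as sizes; in eight pairs out of ten the change is 0.5 kcal/mol or less; of 195 pairs with a lower member in electronic energy, that member is still the lower in the zero-point-corrected energy in 190, the other one in none, and the call is too close in 5; this pair was itself counted.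

For one more pair from the class, the difference in the zero-point-corrected energy can be put equal to the one in electronic energy, a rule that is off by 0.5 kcal/mol or less eight times out of ten; the lower member stays the lower in 190 of 195 pairs that can be ranked; for a single reaction energy the median shift is 4.3 kcal/mol, two times the difference's 0.2 kcal/mol or more; the 0.5 kcal/mol reflects how the differences scatter, not how accurate the harmonic treatment is.

In this pair the difference changes by 0.4 kcal/mol, within the rule's 0.5 kcal/mol; in electronic energy as in the zero-point-corrected energy, the lower reaction energy belongs to the trifluoromethyl member.

How often such an estimate holds was counted on some computed cases of the class; for further cases it may hold less often.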